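In `C=C[C:5]#[N+:3][O-:4].CC[C:1](C(F)F)=[O:9]>>C=C[C:5]1=[N:3][O:4][C@:1](CC)(C(F)F)[O:9]1`, a vinyl group sits on C5, the carbon end of the nitrile oxide, and the carbonyl carbon C1 of the ketone bears an ethyl group and a difluoromethyl group. As drawn, from left to right, this step is a 1,3-dipolar cycloaddition of a nitrile oxide to a carbonyl group. In the nitrile oxide, C5 is triply bonded to N3, which carries a formal positive charge, and N3 is singly bonded to O4, which carries a formal negative charge. The ketone contributes its carbonyl pair, C1 and O9, joined by a double bond. Two bonds form: C5-O9 joins the carbon end of the nitrile oxide to the carbonyl oxygen, and O4-C1 joins the oxygen of the nitrile oxide to the carbonyl carbon. O9-C1 drops to a single bond. C5-N3 is drawn as a double bond in the product, and N3 and O4 carry no formal charge there. The product holds a five-membered ring of C5, N3, O4, C1 and O9. C1 carries O4, O9, the ethyl group and the difluoromethyl group, and the product is drawn with one defined configuration at that carbon. A solvent model enters by single points alone, on the geometries optimised in the gas phase; the level is B3LYP-D3(BJ)/def2-SVP throughout, and the kind of energy is electronic; each barrier stands above the separated molecules. This step's barrier is 6.1 kcal/mol in the gas phase and 7.4 kcal/mol in a conductor-like polarizable continuum model of toluene; that makes a shift of +1.3 kcal/mol. Across the 72 steps counted in this class, the shift of the barrier has +1.5 kcal/mol as its median and +1.2 kcal/mol to +1.9 kcal/mol as the span of eight in ten; this step is one of the counted; it lies within that span. Where a further step of this class comes in, the barrier in the gas phase plus 1.5 kcal/mol serves as the estimate of the one in the conductor-like model of toluene, in most cases within 0.4 kcal/mol (so far does the span reach from its median); what the margin covers is the shift's spread among the counted steps, not a model's error. For the step at hand, 6.1 kcal/mol plus 1.5 kcal/mol gives 7.6 kcal/mol; computed in the conductor-like model of toluene, the barrier is 7.4 kcal/mol; the gap, 0.2 kcal/mol, lies inside the margin; the barrier in the gas phase, left as it is, lies 1.3 kcal/mol from the value computed in the conductor-like model of toluene.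

How often such an estimate holds was counted on some computed cases of the class; for further cases it may hold less often.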